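How high is the barrier of `C[Si:2](C)(C)[N:3]1CC[C@H](CC#N)[C:8]1=[O:5]>>C[Si:2](C)(C)[O:5][C:8]1=[N:3]CC[C@@H]1CC#N`, and how far does that number differ from one level of theory to another?

Start with the bonds. Si2-O5 has to be made and Si2-N3 has to be broken. Look at the left side: the silicon, which carries three methyl groups, sits on the ring nitrogen N3, and C8 is a carbonyl carbon, doubly bonded to O5. On the right side the silicon sits on O5. N3 and O5 are both attached to C8, so the silicon moves between two neighbours of one carbon. That leaves the bonds at C8 to sort out: N3-C8 rises to a double bond and C8-O5 drops to a single bond. The ring has five atoms on both sides of the arrow. The cyano group on its methylene arm, attached to the ring carbon next to C8, has no part in the bonds that change.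

As drawn, from left to right, this step is a 1,3-shift of a silyl group from nitrogen to oxygen.

Now to your question, step by step. The saddle point and the minima on both sides were optimised at B3LYP-D3(BJ)/def2-SVP, and that is the geometry's own level. The two other levels here, B3LYP/6-31G(d) and M06-2X/6-311+G(d,p), are single points on those geometries: the structures stay as they are and only the energy is taken anew. Three questions are open, then. What does going to each of the other levels do to the barrier? How high is the barrier at each level? And how far apart do the two sides of the arrow lie?

What follows is electronic energy at B3LYP-D3(BJ)/def2-SVP in the gas phase wherever nothing else is named, with each barrier counted from the reactant at its lowest located minimum.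

Take the levels in the order just named, starting with the shifts. Going from B3LYP-D3(BJ)/def2-SVP to B3LYP/6-31G(d)//B3LYP-D3(BJ)/def2-SVP, in electronic energy in the gas phase, lowers the barrier, counted from the reactant at its lowest located minimum, by 2.9 kcal/mol. For the second single point, going from B3LYP-D3(BJ)/def2-SVP to M06-2X/6-311+G(d,p)//B3LYP-D3(BJ)/def2-SVP, in electronic energy in the gas phase, moves the barrier, counted from the reactant at its lowest located minimum, by 0.1 kcal/mol, which counts as about the same.

Now the heights of the saddle point themselves, in the same order of levels. Keeping the structures of the saddle point and of the minima on both sides as B3LYP-D3(BJ)/def2-SVP gave them, the barrier in electronic energy above the reactant at its lowest located minimum in the gas phase is 28.9 kcal/mol at B3LYP-D3(BJ)/def2-SVP, 26.0 kcal/mol at B3LYP/6-31G(d) and 29.0 kcal/mol at M06-2X/6-311+G(d,p).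

That leaves your last open point, the energy between the two sides of the arrow. For the product against the reactant, the calculation gives a reaction energy in electronic energy between the separate, relaxed molecules of the two sides at B3LYP-D3(BJ)/def2-SVP in the gas phase that comes to 7.2 kcal/mol. Next to it stands a reaction energy in electronic energy between the separate, relaxed molecules of the two sides at B3LYP/6-31G(d)//B3LYP-D3(BJ)/def2-SVP in the gas phase that comes to 3.1 kcal/mol. The third entry is a reaction energy in electronic energy between the separate, relaxed molecules of the two sides at M06-2X/6-311+G(d,p)//B3LYP-D3(BJ)/def2-SVP in the gas phase that comes to 6.1 kcal/mol.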